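The bonds to be made and broken stand in `C[N:1]1[C:7](=[O:10])[C:8](=[O:5])[CH:3]=[C:6]1c1ccc(Br)cc1>>C/[N:1]=[C:6](\c1ccc(Br)cc1)[CH:3]=[C:8]=[O:5].[C-:7]#[O+:10]`: N1-C7 and C7-C8 break, and every other change lies between atoms that are already bonded. The step drawn here, read from left to right, is a loss of carbon monoxide from a pyrrole-2,3-dione to an imidoylketene.

The reactant `C[N:1]1[C:7](=[O:10])[C:8](=[O:5])[CH:3]=[C:6]1c1ccc(Br)cc1` has a five-membered ring of N1, C7, C8, C3 and C6. N1 carries a methyl group and is bonded within the ring to C7 and C6. C7 carries O10 as a carbonyl oxygen, and C8, its neighbour, carries O5 in the same way, which places two carbonyl groups side by side in the ring. C3 bears the one hydrogen on the ring and is joined to C6 by a double bond. C6 bears a para-bromophenyl group in addition to its bonds to C3 and N1.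

Within the ring, C7 is bonded to N1 and C8, and its one other partner is O10. Breaking N1-C7 and C7-C8 therefore opens the ring and releases C7 and O10 as `[C-:7]#[O+:10]`, carbon monoxide, where C7 and O10 are joined by a triple bond and carry formal charges, negative on C7 and positive on O10. The other atoms make up the open chain `C/[N:1]=[C:6](/[CH:3]=[C:8]=[O:5])c1ccc(Br)cc1`. N1-C6 rises to a double bond, which makes N1 an imine nitrogen bearing the methyl group. C3-C6 drops to a single bond, and C8-C3 rises to a double bond, which gives the ketene unit with C8 at its centre, bonded to C3 and O5. C3 still bears its hydrogen, and C6 its para-bromophenyl group.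

Gas phase, electronic energies, barriers from the reactant at its lowest located minimum; the geometries come from B3LYP-D3(BJ)/def2-SVP. Between M06-2X/def2-TZVP and ωB97M-V/def2-TZVP this step's barrier moves by 0.0 kcal/mol: from 43.1 kcal/mol to 43.1 kcal/mol. The 84 steps of its class computed alike show +0.1 kcal/mol in the median for that change, eight of ten between -0.3 kcal/mol and +0.5 kcal/mol: this step lies inside that span. Between M06-2X/def2-TZVP and ωB97M-V/def2-TZVP the class's median move is small, +0.1 kcal/mol: on a next step of this class computed alike it is the allowance that counts: 0.4 kcal/mol around the barrier at M06-2X/def2-TZVP with the median added, as in eight of ten or more of these steps. For this step too the sum came within the allowance: 43.2 kcal/mol, 0.1 kcal/mol from its barrier at ωB97M-V/def2-TZVP.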